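Start with what hangs on the reacting atoms. In the carbene `[F:5][C:1][F:3]`, the carbon C1 carries two fluorines, F5 and F3, and nothing besides them. The alkyne `CC(C)(c1cccc([N+](=O)[O-])c1)[C:8]#[CH:6]` is a terminal one: C6 is the end carbon and bears a single hydrogen, and C8, the inner alkyne carbon, is joined to a quaternary carbon. That quaternary carbon bears two methyl groups and a phenyl ring, and the ring has a nitro group in the meta position. The whole step is drawn as `[F:5][C:1][F:3].CC(C)(c1cccc([N+](=O)[O-])c1)[C:8]#[CH:6]>>CC(C)(c1cccc([N+](=O)[O-])c1)[C:8]1=[CH:6][C@@:1]1([F:5])[F:3]`.

The step drawn here, read from left to right, is an addition of a singlet carbene to an alkyne (a cyclopropene forms).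

Two bonds form, C1-C6 and C1-C8. Each alkyne carbon takes one new bond to C1, so the single carbon of the carbene bridges the two ends of the alkyne. The triple bond C6-C8 of the alkyne is drawn as a double bond on the right-hand side. The product `CC(C)([C:8]1=[CH:6][C:1]1([F:5])[F:3])c1cccc([N+](=O)[O-])c1` has a new three-membered ring made of C1, C6 and C8. In that ring, C1 bears F5 and F3, C6 bears the hydrogen, and C8 bears the quaternary carbon.

In this class two molecules meet at the saddle point; level, geometries and harmonic frequencies: B3LYP-D3(BJ)/def2-SVP, gas phase; both barriers count from the separated molecules. The zero-point energy is the vibrational energy left at absolute zero; the saddle point's share less the starting point's is added to the electronic barrier. This step's barrier is 3.8 kcal/mol in electronic energy and 4.4 kcal/mol with zero-point energy: a correction of +0.6 kcal/mol. Among 94 steps of this class the correction runs from +0.6 kcal/mol to +0.9 kcal/mol in four cases of five, with +0.8 kcal/mol as its median; the step told here lies at the lower end of that range. With only the electronic barrier of a further step in hand: add 0.8 kcal/mol, keep 0.2 kcal/mol as margin; at least four of five counted steps lay inside. On this step the rule predicts 4.6 kcal/mol, the calculation finds 4.4 kcal/mol, 0.2 kcal/mol away, inside the margin. This step's electronic barrier is better taken from ωB97M-V/def2-TZVP, which on the same geometries gives 10.9 kcal/mol.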